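Start with the groups on and next to the reacting atoms, as drawn in `C[C-:5]=[N+:4]=[C:8](N)[C:3](C)(C)[CH3:9]>>C[C:5](=[N:4][C:8](N)=[C:3](C)C)[CH3:9]`. The class of this step gathers steps that start from one molecule, drawn from a public data set and recomputed at one level, in each of which, as here, a carbon-carbon bond forms, a carbon-carbon bond breaks, a carbon-carbon single bond becomes a double bond and a carbon-nitrogen double bond becomes a single bond. Of a structure only the changing bonds, and which of them have an atom in common, decide on membership; 9 non-hydrogen atoms is the largest member's size.

What do you see at the reacting atoms? C3 is a carbon with four carbon neighbours: three methyl groups, one of them labelled C9, and C8. C8 bears an amino group and is joined by a double bond to N4. N4 is joined by a second double bond to C5, so C8, N4 and C5 form a chain of two cumulated double bonds. N4 carries a formal positive charge. C5 carries a formal negative charge, and its one substituent is a methyl group.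

Which bonds change? C9-C3 breaks and C9-C5 forms. Where does that put C9? C3 and C5 are the two ends of the chain C3, C8, N4, C5, three bonds apart, and the methyl group C9 is bonded to the other end in the product. C8-C3 rises to a double bond, and C8-N4 drops to a single bond.

And what is new in the product? C5 now bears two methyl groups, C3 bears two methyl groups and a double bond to C8, and both formal charges are gone, which leaves you a neutral open chain.

B3LYP-D3(BJ)/def2-SVP, gas phase, for energies, geometries and harmonic frequencies alike; in this class one molecule passes through the saddle point, and both barriers count from the minimum at the reactant end of the path. Zero-point energy is what a molecule's vibrations keep at absolute zero; a barrier takes in its change from starting point to saddle point. With zero-point energy the barrier of this step reads 52.5 kcal/mol, in electronic energy 55.0 kcal/mol: they differ by the correction, -2.5 kcal/mol. 35 steps counted for the class: a median correction of -2.0 kcal/mol, four in five between -2.3 kcal/mol and -0.6 kcal/mol; this step's correction lies under that range. On a further step of the class take 2.0 kcal/mol off the electronic barrier and keep a margin of 1.4 kcal/mol: that held in at least four of five counted steps. 55.0 kcal/mol less 2.0 kcal/mol leaves 53.0 kcal/mol; computed: 52.5 kcal/mol; the gap, 0.5 kcal/mol, lies inside the margin; the margin is the longer of that range's two sides from the median, so a step beyond the end nearer the median can still lie inside it.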